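One bond has to be made and one has to be broken in `COC[C:7](=[O:5])[N:6](C)[SiH:9](C)C>>COC/[C:7]([O:5][SiH:9](C)C)=[N:6]\C`. Si9-O5 forms. Si9-N6 breaks. The silicon atom carries its hydrogen and two methyl groups across from N6 to O5, and C7 stays bonded to both of those atoms. In the drawn structures, N6-C7 rises to a double bond and C7-O5 drops to a single bond. The methyl group on N6 and the methoxymethyl group on C7 appear unchanged on both sides. The step drawn here, read from left to right, is a 1,3-shift of a silyl group from nitrogen to oxygen.

The saddle point between these two structures, and the minima on both sides of it, were optimised at B3LYP-D3(BJ)/def2-SVP in gas phase. Every other level discussed here is a single point on those structures. Three questions are open for this one saddle point. What does each change of level do to the barrier? How high is the barrier at each level? And what reaction energy does each level assign to the step? What follows is electronic energy at B3LYP-D3(BJ)/def2-SVP in the gas phase wherever nothing else is named, with each barrier counted from the reactant at its lowest located minimum.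

The shifts come ahead of the barriers themselves, and each starts from the level of the optimisation. In the calculation, for the first of the three single-point levels, in electronic energy in the gas phase, the change from B3LYP-D3(BJ)/def2-SVP to B3LYP/6-31G(d)//B3LYP-D3(BJ)/def2-SVP lowers the barrier, counted from the reactant at its lowest located minimum, by 2.8 kcal/mol. For the second, in electronic energy in the gas phase, the change from B3LYP-D3(BJ)/def2-SVP to B3LYP-D3(BJ)/def2-TZVP//B3LYP-D3(BJ)/def2-SVP moves the barrier, counted from the reactant at its lowest located minimum, by 0.2 kcal/mol, which counts as about the same. For the third, in electronic energy in the gas phase, the change from B3LYP-D3(BJ)/def2-SVP to ωB97X-D/def2-TZVP//B3LYP-D3(BJ)/def2-SVP moves the barrier, counted from the reactant at its lowest located minimum, by 0.6 kcal/mol, which counts as about the same.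

With the shifts in place, the barriers can be set out level by level, in the same order, behind the entry for the level of the optimisation itself. Keeping the structures of the saddle point and of the minima on both sides as B3LYP-D3(BJ)/def2-SVP gave them, the barrier in electronic energy above the reactant at its lowest located minimum in the gas phase is 17.2 kcal/mol at B3LYP-D3(BJ)/def2-SVP, 14.4 kcal/mol at B3LYP/6-31G(d), 17.0 kcal/mol at B3LYP-D3(BJ)/def2-TZVP and 16.6 kcal/mol at ωB97X-D/def2-TZVP.

The last question leaves the saddle point and concerns the two ends of the step. For the level of the optimisation, the calculation arrives at a 5.8 kcal/mol reaction energy in electronic energy between the separate, relaxed molecules of the two sides at B3LYP-D3(BJ)/def2-SVP in the gas phase. The first single-point level yields a 2.1 kcal/mol reaction energy in electronic energy between the separate, relaxed molecules of the two sides at B3LYP/6-31G(d)//B3LYP-D3(BJ)/def2-SVP in the gas phase. The second yields a 4.4 kcal/mol reaction energy in electronic energy between the separate, relaxed molecules of the two sides at B3LYP-D3(BJ)/def2-TZVP//B3LYP-D3(BJ)/def2-SVP in the gas phase, and the third yields a 5.2 kcal/mol reaction energy in electronic energy between the separate, relaxed molecules of the two sides at ωB97X-D/def2-TZVP//B3LYP-D3(BJ)/def2-SVP in the gas phase.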